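`O=c1o[cH:1][cH:3][c:8](C(F)(F)F)[cH:5]1.FC(F)(F)[C:6]#[CH:2]`

The bonds to be made are C5-C2 and C1-C6, and none breaks outright, in the reaction as drawn: `O=c1o[cH:1][cH:3][c:8](C(F)(F)F)[cH:5]1.FC(F)(F)[C:6]#[CH:2]>>O=C1O[C@H:1]2[CH:3]=[C:8](C(F)(F)F)[C@@H:5]1[CH:2]=[C:6]2C(F)(F)F`. As drawn, from left to right, this step is a Diels-Alder reaction of a 2-pyrone with an alkyne. The pyrone is a six-membered ring of five carbons and one oxygen. The ring oxygen joins the carbonyl carbon to C1, and the carbonyl carbon is bonded to C5 on its other side. The remaining ring atoms, C3 and C8, link C1 to C5, so the chain C1, C3, C8, C5 carries the two drawn ring double bonds, C3-C1 and C5-C8, with the single bond C8-C3 between them. C1, C3 and C5 each bear one hydrogen, and C8 bears a trifluoromethyl group. The alkyne is a three-carbon molecule: its triple bond C2-C6 has one hydrogen on C2 and a trifluoromethyl group on C6. The pairing of the reacting atoms is definite as drawn. C5, the ring carbon bonded to the carbonyl carbon, is joined to C2, the alkyne carbon bearing hydrogen. C1, the ring carbon bonded to oxygen, is joined to C6, the alkyne carbon bearing the trifluoromethyl group. Within the pyrone, C3-C1 drops to a single bond and C5-C8 drops to a single bond, while C8-C3 rises to a double bond. The triple bond C2-C6 becomes a double bond. The product holds a new six-membered all-carbon ring, closed by C5-C2 and C1-C6 and spanned between C1 and C5 by a lactone bridge of the ring oxygen and the carbonyl carbon; C1 and C5 are now stereocentres, each bearing one hydrogen. B3LYP-D3(BJ)/def2-SVP for energies, geometries and harmonic frequencies alike, ideal gases at 298.15 K and 1 atm each; in this class two molecules meet at the saddle point, and barriers count from the separated molecules. The Gibbs free energy of activation is the electronic barrier plus the changes in zero-point energy and thermal enthalpy, plus the entropy term, which is minus the temperature times the change in entropy. This reaction's barrier: 14.2 kcal/mol in electronic energy, 26.8 kcal/mol in free energy; the correction is +12.6 kcal/mol. Two molecules become one unit at the saddle point, so free motion turns into vibration: the entropy term alone comes to +12.3 kcal/mol. In the 157 reactions counted for this class the median correction is +13.5 kcal/mol, four in five from +12.4 kcal/mol to +14.8 kcal/mol; here it lies inside that range. For a further reaction of the class: its electronic barrier plus 13.5 kcal/mol, margin 1.3 kcal/mol: enough in at least four of five counted reactions. Here: 27.7 kcal/mol by the sum, 26.8 kcal/mol by the calculation: 0.9 kcal/mol apart, inside the margin.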